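The drawing `Cl[c:2]1o[cH:7][cH:6][cH:1]1.FC(F)C[CH:4]=[O:3]>>FC(F)C[C@@H:4]1[C@:2]2(Cl)O[C@@H:7]([CH:6]=[CH:1]2)[O:3]1` puts a chlorine on C2 of the furan ring, right next to the ring oxygen. C7 stands on the other side of that oxygen and carries a hydrogen. The aldehyde carbon C4 carries a hydrogen and a short chain, a methylene group and then a difluoromethyl group, and O3 is the carbonyl oxygen. The step drawn here, read from left to right, is a hetero-Diels-Alder reaction of a diene with a heterodienophile. Two bonds form across the furan ring, C2-C4 and C7-O3. In the ring, C1-C6 rises to a double bond, while C2-C1 and C6-C7 drop to single bonds. C4-O3 drops to a single bond as well. The chlorine stays on C2.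

The forecaster reasoned that the furan ring would have to give up its special ring stabilisation, and it expected that loss to make the step harder. It thought the carbon-oxygen double bond strong, and it guessed that the aldehyde would be a sluggish partner. The forecaster judged that the difluoromethyl group would help the aldehyde only mildly from one carbon away. The forecaster assumed that the chlorine on C2 would give no help. The forecaster expected all of this to push the barrier up. For the end of the step, the forecaster reasoned that two new single bonds would replace one carbon-oxygen pi bond and one ring pi bond, and it expected that trade to release some energy even with the ring stabilisation gone.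

Before any number, one convention: the setting, unless another is named: electronic energy, ωB97M-V/def2-TZVP//B3LYP-D3(BJ)/def2-SVP, the gas phase, with a barrier measured from the separated molecules. The path studied is the exo one, and at its transition state the reacting atoms form a ring of six atoms. The calculation gives a 22.7 kcal/mol barrier in electronic energy above the separated molecules at ωB97M-V/def2-TZVP//B3LYP-D3(BJ)/def2-SVP in the gas phase for this step. The blind forecast of 27.0 kcal/mol for the barrier in electronic energy above the separated molecules at ωB97M-V/def2-TZVP//B3LYP-D3(BJ)/def2-SVP in the gas phase proved 4.3 kcal/mol too high.

The level is the first thing to vary. With the saddle point and the minima on both sides kept as optimised at B3LYP-D3(BJ)/def2-SVP, the barrier in electronic energy above the separated molecules in the gas phase comes to 20.8 kcal/mol at B3LYP-D3(BJ)/def2-SVP, 19.7 kcal/mol at B3LYP-D3(BJ)/6-31G(d), 23.0 kcal/mol at ωB97X-D/def2-SVP and 22.7 kcal/mol at ωB97M-V/def2-TZVP. Taken one at a time, with B3LYP-D3(BJ)/def2-SVP as the reference, B3LYP-D3(BJ)/6-31G(d)//B3LYP-D3(BJ)/def2-SVP gives a barrier, counted from the separated molecules, that is 1.1 kcal/mol lower, in electronic energy in the gas phase. In the same way, with B3LYP-D3(BJ)/def2-SVP as the reference, ωB97X-D/def2-SVP//B3LYP-D3(BJ)/def2-SVP gives a barrier, counted from the separated molecules, that is 2.2 kcal/mol higher, in electronic energy in the gas phase.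

The surroundings are the last thing to vary. For the first solvent model, at B3LYP-D3(BJ)/def2-SVP, in electronic energy, a conductor-like polarizable continuum model of acetonitrile in place of the gas phase raises the barrier, counted from the separated molecules, by 1.2 kcal/mol. The second model of that solvent comes next: at B3LYP-D3(BJ)/def2-SVP, in electronic energy, the SMD (solvation model based on density) continuum model of acetonitrile in place of the gas phase moves the barrier, counted from the separated molecules, by 1.0 kcal/mol: the two values count as about the same. Turning to the other solvent, at B3LYP-D3(BJ)/def2-SVP, in electronic energy, a conductor-like polarizable continuum model of toluene in place of the gas phase moves the barrier, counted from the separated molecules, by 0.6 kcal/mol: the two values count as about the same. With its second model, at B3LYP-D3(BJ)/def2-SVP, in electronic energy, the SMD (solvation model based on density) continuum model of toluene in place of the gas phase moves the barrier, counted from the separated molecules, by 0.6 kcal/mol: the two values count as about the same.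

That leaves the end of the step, the bicyclic product with its new ring through C4 and O3. The step has a reaction energy that comes to -3.5 kcal/mol in electronic energy between the separate, relaxed molecules of the two sides at ωB97M-V/def2-TZVP//B3LYP-D3(BJ)/def2-SVP in the gas phase. The blind forecast of -7.0 kcal/mol for the reaction energy in electronic energy between the separate, relaxed molecules of the two sides at ωB97M-V/def2-TZVP//B3LYP-D3(BJ)/def2-SVP in the gas phase proved 3.5 kcal/mol too low. Its path has a reaction energy that comes to 1.1 kcal/mol in electronic energy between the minima at the two ends of the path at ωB97M-V/def2-TZVP//B3LYP-D3(BJ)/def2-SVP in the gas phase. The same path has a reaction energy that comes to 8.1 kcal/mol in electronic energy between the minima at the two ends of the path at B3LYP-D3(BJ)/def2-SVP in the gas phase.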